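Note to self on the ylide plus aminocyclopropane step. What the forecaster could see: the two drawn structures, the product, the bonds that change, and the question asked. What stayed hidden: every number of the calculation.

The structures, for orientation: partner A is `[CH2:1]=[NH+:7][CH-:5]O`, which bears C1, C5 and N7, and partner B is `N[CH:2]1C[CH2:3]1`, which bears C2 and C3. In partner A, C5 carries the hydroxyl group and a formal negative charge, N7 carries the formal positive charge, and C1 is the methylene end. In partner B, C2 carries the amino group and C3 is a ring methylene. The product is `N[CH:2]1C[CH2:3][CH2:1][NH:7][CH:5]1O`, a six-membered ring. To get there, C5-C2 forms, C1-C3 forms, and C2-C3 breaks, which opens the three-membered ring.

Now the reasoning toward the guesses. The forecaster reasoned that the amino group would let C2 carry positive charge as the small ring opens. It reasoned that C3 would turn carbanion-like and would pair with C1, which it took, probably mistakenly, for the electrophilic end of the ylide; the π-donor hydroxyl group more likely makes C5 that end. From the forecaster's premise one would expect the contact at C1 and C3 to be the tighter of the two at the saddle point, and the contact at C5 and C2 was expected to be still long there. On the barrier, the forecaster argued that opening the small ring and the pairing of a stabilised cation with the ylide anion should keep the cost moderate. On the position, the forecaster judged that one new bond would be advanced and the other only starting, and that the saddle point should therefore sit midway between complex and product.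

Next, what the calculation gives. Geometry comes ahead of energy. The saddle point shows lengths of 2.36 Å for C5-C2 and 2.52 Å for C1-C3 and 2.01 Å for C2-C3 at the transition state. The mode that carries the system across has a single imaginary frequency of 636i cm-1, and of the stretching of the three forming and breaking bonds in the imaginary mode, C2-C3 makes up 59%.

For how much bonding is there, a convention is needed: bond orders are Wiberg bond orders in the IAO basis and charges are IAO charges, at B3LYP-D3(BJ)/def2-SVP. With that in hand, the bond order of C5-C2 at the transition state, 0.29, and that of C1-C3, 0.34, are about the same. The ring bond of partner B is found as C2-C3 with a bond order of 0.55 at the transition state. As an overall gauge of position, on average the three forming and breaking bonds stand at 36% of their change in bond order. On the shape of the path, the path runs in one stage. The charge flow between the two molecules is also on hand: partner A has given up 0.08 e of charge at the transition state.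

Then the energies, again with a convention up front: unless something else is named, an energy here is an electronic energy at M06-2X/def2-TZVP on geometries from B3LYP-D3(BJ)/def2-SVP in the gas phase, and a barrier is counted from the complex of the two partners. The calculation gives a barrier of 52.4 kcal/mol in electronic energy above the complex of the two partners at M06-2X/def2-TZVP//B3LYP-D3(BJ)/def2-SVP in the gas phase. For the whole step it gives a reaction energy of -77.4 kcal/mol in electronic energy between the minima at the two ends of the path at M06-2X/def2-TZVP//B3LYP-D3(BJ)/def2-SVP in the gas phase.

Verdicts, item by item, so I can find them again. On the bond from the hydroxyl-bearing carbon to the amino-bearing carbon: the blind forecast of 2.75 Å for C5-C2 at the transition state came out 0.39 Å too long. On the bond between the two methylene carbons: the forecast of 2.20 Å for C1-C3 came out 0.32 Å too short. On where the saddle point sits along the path: the blind forecast that the transition state would be central does not hold: this is an early transition state. On the height of the climb: the blind forecast of 22.0 kcal/mol for the barrier in electronic energy above the complex of the two partners at M06-2X/def2-TZVP//B3LYP-D3(BJ)/def2-SVP in the gas phase came out 30.4 kcal/mol too low.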